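`C/[C:1]([CH:2]=[CH2:4])=[NH+:7]/[O-:6]`

The ring of atoms in which the bonds change has five members: C1, C2, C4, O6 and N7. In the reactant `C/[C:1]([CH:2]=[CH2:4])=[NH+:7]/[O-:6]` they make an open chain. O6 bears a formal negative charge and is bonded to N7, which bears a formal positive charge and one hydrogen. N7 is doubly bonded to C1, C1 carries a methyl group and the vinyl carbon C2, and C2 is doubly bonded to the terminal methylene carbon C4. In the product `C[C:1]1=[CH:2][CH2:4][O:6][NH:7]1` the two ends of this chain are joined, so a five-membered ring with adjacent oxygen and nitrogen results, and both formal charges are gone.

Read from the drawn structures, one bond forms and none breaks. C4-O6 forms. N7-C1 drops to a single bond, C1-C2 rises to a double bond, and C4-C2 drops to a single bond. The whole reaction is `C/[C:1]([CH:2]=[CH2:4])=[NH+:7]/[O-:6]>>C[C:1]1=[CH:2][CH2:4][O:6][NH:7]1`.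

Several things are left open by the drawings. How long is the contact between the two chain ends at successive points of the path, and what does each point cost in energy? Where along the bond changes does the transition state lie? Do the bonds change in a single sweep or in separate phases? How high is the barrier?

Two conventions are needed for what comes next. On the bonding side, bond orders are Wiberg bond orders in the IAO basis. On the energy side, energies are given in electronic energy at B3LYP-D3(BJ)/def2-SVP in the gas phase, unless something else is named, and a barrier is counted from the minimum at the reactant end of the path.

The quantity to watch is the separation of the methylene carbon from the oxygen. In the calculation, at 24% of the stretch of the path in which the bonds change the electronic energy at B3LYP-D3(BJ)/def2-SVP in the gas phase is 21.0 kcal/mol above the minimum at the reactant end of the path, with C4-O6 at 2.24 Å (bond order 0.26).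

The next matter is the position of the saddle point, and the computed path shows that the transition state comes at 51% of the stretch of the path in which the bonds change. For the new bond itself, C4-O6 is half changed at 53% of that stretch. Judged by how far the bond changes have come, the transition state is central. As for the course of the rearrangement in the ring, along the path the bonds change in one stage.

The height of the saddle point comes out as a 28.5 kcal/mol barrier in electronic energy above the minimum at the reactant end of the path at B3LYP-D3(BJ)/def2-SVP in the gas phase. Single-point energies on the same geometries yield a 27.1 kcal/mol barrier in electronic energy above the minimum at the reactant end of the path at ωB97M-V/def2-TZVP//B3LYP-D3(BJ)/def2-SVP in the gas phase.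

What remains is the product end of the stretch, where the carbon-oxygen distance is again the thing to look at: at 99% of the stretch of the path in which the bonds change the electronic energy at B3LYP-D3(BJ)/def2-SVP in the gas phase is 5.1 kcal/mol above the minimum at the reactant end of the path, with C4-O6 at 1.54 Å (bond order 0.91).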